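`COC(=O)[C@@H:5]([CH3:2])[O:1][C:9](C(F)(F)F)=[O:8]`

Which groups sit on or next to the reacting atoms? C5 carries the methyl ester group and one hydrogen, and it is bonded to C2 and O1. C2 is a methyl carbon, and H2 is one of its three hydrogens. O1 links C5 to C9, and C9 carries the trifluoromethyl group and the carbonyl oxygen O8. The step as drawn is `COC(=O)[C@@H:5]([CH3:2])[O:1][C:9](C(F)(F)F)=[O:8]>>COC(=O)[CH:5]=[CH2:2].FC(F)(F)[C:9](=[O:1])[OH:8]`.

As drawn, from left to right, this step is an ester pyrolysis (syn elimination of an acid from a carboxylic or carbonic ester).

What are the molecules on each side? On the left stands one molecule, `COC(=O)[C@@H](C)OC(=O)C(F)(F)F`, the trifluoroacetate ester of methyl lactate. On the right stand two: `C=CC(=O)OC`, methyl acrylate, and `O=C(O)C(F)(F)F`, trifluoroacetic acid.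

Which bonds are gone and which are new? C5-O1 breaks. H2-C2 breaks as well: H2 passes from C2 to O8, and H2-O8 forms.

Which bonds change their order? C2-C5 rises to a double bond, the alkene of the acrylate, and C2 becomes a methylene end with two hydrogens. O1-C9 rises to a double bond, which makes O1 the carbonyl oxygen of the acid. C9-O8 drops to a single bond, and O8 bears the acid's hydroxyl hydrogen.

The energies are electronic, in the gas phase; by reaction energy is meant the difference between the separate, relaxed molecules of the two sides; one set of geometries, optimised at B3LYP-D3(BJ)/def2-SVP, serves both levels.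

This step's reaction energy is 20.0 kcal/mol at B3LYP-D3(BJ)/def2-SVP and 15.2 kcal/mol at B3LYP-D3(BJ)/def2-TZVP, a shift of -4.8 kcal/mol.

For this class (220 counted steps), shifts run from -6.3 kcal/mol to -4.7 kcal/mol in eight cases of ten, with a median of -5.3 kcal/mol; this step is among those counted and lies inside that span.

For a further step in this class, the reaction energy at B3LYP-D3(BJ)/def2-TZVP is estimated as the one at B3LYP-D3(BJ)/def2-SVP less 5.3 kcal/mol, usually to within 1.0 kcal/mol, that span's farthest reach from its median; that margin is on the change of level alone.

This step by the rule: 20.0 kcal/mol less 5.3 kcal/mol comes to 14.7 kcal/mol; the value computed at B3LYP-D3(BJ)/def2-TZVP is 15.2 kcal/mol, a gap of 0.5 kcal/mol, inside the margin.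

How often such an estimate holds was counted on some computed cases of the class; for further cases it may hold less often.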